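`COC(=O)C[N+:5](=[CH2:9])[O-:8].COCC[C:2]#[CH:6]`

If one group on N5 is exchanged and everything else stays as drawn, what becomes of the barrier and of the two bonds being made?

The structures come first. One member of the pair reacts as `COC(=O)C[N+:5](=[CH2:9])[O-:8].COCC[C:2]#[CH:6]>>COCC[C:2]1=[CH:6][O:8][N:5](CC(=O)OC)[CH2:9]1`. The other member brings the same alkyne, `[CH:6]#[C:2]CCOC`, to a different partner, `[CH2:9]=[N+:5]([O-:8])c1ccccc1`. Two bonds form, C9-C2 and O8-C6, and a ring of five atoms closes through C2, C6, O8, N5 and C9. C9-N5 drops to a single bond, and C2-C6 goes from a triple to a double bond. The varied group is a phenyl ring in one member, joined to N5 through a ring carbon. In the other it is a (methoxycarbonyl)methyl group, joined through a methylene carbon that carries the ester group. Neither group stands on an atom that gains a new bond; each stands next to two such atoms, O8 and C9, both bonded to N5.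

That placing leaves several matters open. Does the exchange reach the barrier, and by how much? Does it reach the lengths of the forming bonds? Does it alter how far each bond has come, or where the step ends?

The barrier has to be known before anything else can be asked of it. The setting, unless another is named: electronic energy, ωB97M-V/def2-TZVP//B3LYP-D3(BJ)/def2-SVP, the gas phase, with a barrier measured from the separated molecules. In the calculation, from the phenyl member to the (methoxycarbonyl)methyl member the barrier in electronic energy above the separated molecules at ωB97M-V/def2-TZVP//B3LYP-D3(BJ)/def2-SVP in the gas phase goes up by 2.9 kcal/mol, from 9.8 kcal/mol to 12.7 kcal/mol.

That pair of numbers names no bond, and the structures at the saddle points have to be inspected next. O8 sits directly on N5, and C9 does as well. What are the two distances at each saddle point? The optimised structures have 2.19 Å for C9-C2 and 2.17 Å for O8-C6 at the transition state of the phenyl member, set beside 2.19 Å for C9-C2 and 2.14 Å for O8-C6 at the transition state of the (methoxycarbonyl)methyl member.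

Distances alone leave the progress of each bond unknown. By bond order is meant the Wiberg bond order in the IAO basis, at B3LYP-D3(BJ)/def2-SVP. A careful reader now wants the shares of change as well as the lengths, bond by bond, and the two members are about the same in the C9-C2 distance, the share of its change in bond order that C9-C2 has made and the share of its change in bond order that O8-C6 has made, all at the transition state.

How do the two new bonds stand relative to each other? Here the calculation finds that at the transition state of the (methoxycarbonyl)methyl member, C9-C2 and O8-C6 are about equally far along.

And where on the path does the saddle point lie? For this pair, the transition state is early in both members.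

What remains to be checked is the end of the path, the closed ring. There the reaction energy in electronic energy between the separate, relaxed molecules of the two sides at ωB97M-V/def2-TZVP//B3LYP-D3(BJ)/def2-SVP in the gas phase for the (methoxycarbonyl)methyl member, -54.3 kcal/mol, is lower than that for the phenyl member, -52.5 kcal/mol.

One doubt is left: do the two barriers keep their relation at the level used for the geometries? In the calculation, the barrier in electronic energy above the separated molecules at B3LYP-D3(BJ)/def2-SVP in the gas phase for the (methoxycarbonyl)methyl member, 6.8 kcal/mol, is higher than that for the phenyl member, 3.6 kcal/mol.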